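Start with who sits where in `COC(=O)[N:3]=[N+:4]=[N-:8].CCOC(=O)C[C:7]#[CH:1]>>CCOC(=O)C[c:7]1[n:3](C(=O)OC)[n:4][n:8][cH:1]1`. N3, the azide nitrogen at the end bearing the substituent, carries the methoxycarbonyl group. N4 and N8 carry no substituent at all. C7, the inner alkyne carbon, carries a methylene group, and that methylene leads on to the ethyl ester group. C1, the alkyne end, carries just its hydrogen. Two bonds form: N3-C7 and N8-C1. The product has a five-membered ring, with the methoxycarbonyl group and the ester side chain on neighbouring ring atoms.

The step drawn here, read from left to right, is a 1,3-dipolar cycloaddition of an azide to an alkyne.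

The saddle point and the minima on both sides were optimised at B3LYP-D3(BJ)/def2-SVP in gas phase, and every other level here is a single point on those geometries. That leaves three plain questions. How high is the pass at the level that located it? What does each other level give for this one saddle point? How far does each stand from the first value?

Unless the sentence names something else, read every energy as electronic energy at B3LYP-D3(BJ)/def2-SVP in the gas phase and every barrier as measured from the separated molecules. The step has a barrier of 9.4 kcal/mol above the separated molecules, in electronic energy at B3LYP-D3(BJ)/def2-SVP in the gas phase. The next level gives a barrier of 17.5 kcal/mol above the separated molecules, in electronic energy at B3LYP/def2-SVP//B3LYP-D3(BJ)/def2-SVP in the gas phase. After that comes a barrier of 15.0 kcal/mol above the separated molecules, in electronic energy at B3LYP-D3(BJ)/def2-TZVP//B3LYP-D3(BJ)/def2-SVP in the gas phase. Another level again brings a barrier of 14.5 kcal/mol above the separated molecules, in electronic energy at M06-2X/6-31G(d)//B3LYP-D3(BJ)/def2-SVP in the gas phase. The remaining two levels share a name and differ in basis set. The first of this pair has a barrier of 14.8 kcal/mol above the separated molecules, in electronic energy at ωB97X-D/def2-SVP//B3LYP-D3(BJ)/def2-SVP in the gas phase. Its partner has a barrier of 20.3 kcal/mol above the separated molecules, in electronic energy at ωB97X-D/def2-TZVP//B3LYP-D3(BJ)/def2-SVP in the gas phase.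

Now the far end of the path, where the ring is finished. The calculation puts the step at a reaction energy of -71.5 kcal/mol between the separate, relaxed molecules of the two sides, in electronic energy at B3LYP-D3(BJ)/def2-SVP in the gas phase. Beside it stand a reaction energy of -63.8 kcal/mol between the separate, relaxed molecules of the two sides, in electronic energy at B3LYP/def2-SVP//B3LYP-D3(BJ)/def2-SVP in the gas phase and a reaction energy of -62.5 kcal/mol between the separate, relaxed molecules of the two sides, in electronic energy at B3LYP-D3(BJ)/def2-TZVP//B3LYP-D3(BJ)/def2-SVP in the gas phase. The next entry is a reaction energy of -75.8 kcal/mol between the separate, relaxed molecules of the two sides, in electronic energy at M06-2X/6-31G(d)//B3LYP-D3(BJ)/def2-SVP in the gas phase. The closing pair is a reaction energy of -76.8 kcal/mol between the separate, relaxed molecules of the two sides, in electronic energy at ωB97X-D/def2-SVP//B3LYP-D3(BJ)/def2-SVP in the gas phase and a reaction energy of -68.0 kcal/mol between the separate, relaxed molecules of the two sides, in electronic energy at ωB97X-D/def2-TZVP//B3LYP-D3(BJ)/def2-SVP in the gas phase.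

Back to the pass, and to the distance of each level from the value at the geometry's own level. The dispersion term comes first: at B3LYP-D3(BJ)/def2-SVP, in electronic energy, the D3(BJ) dispersion term lowers the barrier, counted from the separated molecules, by 8.1 kcal/mol. Then the basis set: in electronic energy in the gas phase, the change from B3LYP-D3(BJ)/def2-SVP to B3LYP-D3(BJ)/def2-TZVP//B3LYP-D3(BJ)/def2-SVP raises the barrier, counted from the separated molecules, by 5.6 kcal/mol. What about the next name along? Here, in electronic energy in the gas phase, the change from B3LYP-D3(BJ)/def2-SVP to M06-2X/6-31G(d)//B3LYP-D3(BJ)/def2-SVP raises the barrier, counted from the separated molecules, by 5.1 kcal/mol. That leaves the closing pair, taken in the same order as before. For the first of them, in electronic energy in the gas phase, the change from B3LYP-D3(BJ)/def2-SVP to ωB97X-D/def2-SVP//B3LYP-D3(BJ)/def2-SVP raises the barrier, counted from the separated molecules, by 5.4 kcal/mol. For its partner, in electronic energy in the gas phase, the change from B3LYP-D3(BJ)/def2-SVP to ωB97X-D/def2-TZVP//B3LYP-D3(BJ)/def2-SVP raises the barrier, counted from the separated molecules, by 10.9 kcal/mol.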